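`C[C:7](C)=[N+:1]=[N-:9].C[C:4](C)=[CH2:6]>>C[C:7]1(C)[N:1]=[N:9][C:4](C)(C)[CH2:6]1`

`C[C:7](C)=[N+:1]=[N-:9].CO[C:4](C)=[CH2:6]>>CO[C@:4]1(C)[N:9]=[N:1][C:7](C)(C)[CH2:6]1`

The two reactions drawn here belong to one class: read from left to right, each is a 1,3-dipolar cycloaddition of a diazo compound to an alkene.

One change separates the two: C4 of the alkene carries two methyl groups in the methyl member, and in the methoxy member a methoxy group replaces one of those methyls, joined to C4 through its oxygen. The changed group therefore sits directly on a reacting atom, one that gains a bond. The diazo compound is the same molecule in both members: C7 carries two methyl groups and a double bond to N1, N1 bears the formal positive charge, and N9, at the end of the chain, bears the formal negative charge. C6, the alkene's other end, is a bare methylene in both. The bond changes are shared too. C7-C6 forms and N9-C4 forms, joining the two ends of the diazo chain to the two alkene carbons. C7-N1 drops to a single bond, and C6-C4 drops to a single bond. Each product is a five-membered ring with two neighbouring nitrogens joined by a double bond and a ring methylene between two quaternary carbons. C4 holds two methyl groups in the methyl member's product. In the methoxy member's product it holds a methyl and a methoxy group and is a stereocentre, drawn as one configuration.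

The energies at both levels rest on the geometries optimised at B3LYP-D3(BJ)/def2-SVP; every barrier below is an electronic energy in the gas phase; both members' barriers are counted from the separated molecules; no lower barrier is named where the two lie within 1.0 kcal/mol.

The methyl member's barrier stands at 15.2 kcal/mol and the methoxy member's at 20.3 kcal/mol at M06-2X/def2-TZVP; the methyl member's is the lower by 5.1 kcal/mol.

The methyl member comes to a barrier of 13.6 kcal/mol at ωB97M-V/def2-TZVP, the methoxy member to one of 18.5 kcal/mol: the methyl member has the lower barrier, by 4.9 kcal/mol.

Set against M06-2X/def2-TZVP, ωB97M-V/def2-TZVP moves the methyl member's barrier by -1.6 kcal/mol and the methoxy member's by -1.8 kcal/mol; the gap, the methoxy member's barrier less the methyl member's, goes from +5.1 kcal/mol to +4.9 kcal/mol: a move of 0.2 kcal/mol.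

Among 131 counted pairs that 148 reactions of the class form, the same change of level moves a barrier by 1.2 kcal/mol in the median and a pair's gap by 0.3 kcal/mol, sizes without sign; eight of ten gaps move by 0.6 kcal/mol or less; of the 109 pairs whose gap is called at M06-2X/def2-TZVP, the order at ωB97M-V/def2-TZVP is the same in 108, the reverse in none and too close to call in 1; this pair is one of those counted.

If a further pair of this class is in question, the gap at M06-2X/def2-TZVP carries over to ωB97M-V/def2-TZVP as it is, within 0.6 kcal/mol in eight cases of ten; against a gap's 0.3 kcal/mol, a barrier's own median move is 1.2 kcal/mol: twice as much or more; these numbers are on the change of level alone, not on how true either level is.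

The gap of this pair moves by 0.2 kcal/mol, which lies within the 0.6 kcal/mol that covers eight cases of ten; the order of the two holds, with the methyl member the lower at M06-2X/def2-TZVP as at ωB97M-V/def2-TZVP.

How often such an estimate holds was counted on some computed cases of the class; for further cases it may hold less often.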